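`C[C@H:5]1[CH2:6][CH:2]=[N:8]1>>C/[CH:5]=[N:8]/[CH:2]=[CH2:6]`

`Fc1ccc([C@@H:5]2[CH2:6][CH:2]=[N:8]2)cc1>>Fc1ccc(/[CH:5]=[N:8]/[CH:2]=[CH2:6])cc1`

As drawn, from left to right, either reaction is a four-electron ring opening of a 1-azetine.

Both reactions start from the same four-membered ring, which holds one nitrogen and one double bond. Its atoms are C2, C5, C6 and N8. C2 and N8 are joined by the double bond, C6 is a methylene carbon between C2 and C5, and C5 is a ring carbon bonded to N8 and bearing one hydrogen. In the methyl member and the 4-fluorophenyl member alike, the C6-C5 bond breaks, and this opens the ring. No bond forms between atoms that were unbonded in the reactant. The C2-N8 bond drops to a single bond, the C6-C2 bond rises to a double bond, and the N8-C5 bond rises to a double bond. The one group that is changed stands directly on C5, an atom of the breaking bond: a methyl group in the methyl member and a 4-fluorophenyl group in the 4-fluorophenyl member. Each product is an open-chain imine with the atom sequence C5, N8, C2, C6. Its nitrogen carries a vinyl group that ends in the methylene carbon C6, and C5 keeps its hydrogen and its group.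

The geometries come from B3LYP-D3(BJ)/def2-SVP for both levels; for either member a barrier is the height above the reactant at its lowest located minimum; a gap is called only where it is larger than 1.0 kcal/mol; the barriers are given in electronic energy, in the gas phase.

At B3LYP/def2-SVP, the methyl member has a barrier of 31.2 kcal/mol and the 4-fluorophenyl member one of 25.3 kcal/mol; the gap is 5.9 kcal/mol, and the lower barrier is the 4-fluorophenyl member's.

The methyl member's barrier stands at 31.3 kcal/mol and the 4-fluorophenyl member's at 25.5 kcal/mol at B3LYP-D3(BJ)/def2-SVP: the two lie 5.8 kcal/mol apart, and the 4-fluorophenyl member has the lower barrier.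

With the change of level the methyl member's barrier moves by +0.1 kcal/mol and the 4-fluorophenyl member's by +0.2 kcal/mol; the gap, the 4-fluorophenyl member's barrier less the methyl member's, goes from -5.9 kcal/mol to -5.8 kcal/mol: a move of 0.1 kcal/mol.

Taking the counted pairs of the class together, 399 pairs of 336 reactions, 0.3 kcal/mol is the median size of a barrier's move and 0.2 kcal/mol that of a gap's; eight of ten gaps move by 0.8 kcal/mol or less; 266 of the pairs have a gap that is called at B3LYP/def2-SVP: at B3LYP-D3(BJ)/def2-SVP the order is kept in 254 of these, turned round in none and too close to call in 12; this pair is one of those counted.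

Where a further pair of the class comes in, the estimate of the gap at B3LYP-D3(BJ)/def2-SVP is the gap at B3LYP/def2-SVP, to within 0.8 kcal/mol in eight cases of ten; a single barrier moves further, though by less than twice as much: 0.3 kcal/mol in the median against 0.2 kcal/mol; how true either level is lies outside these numbers.

Here the gap moves by 0.1 kcal/mol, which is within the allowance of 0.8 kcal/mol; the 4-fluorophenyl member has the lower barrier at B3LYP/def2-SVP and at B3LYP-D3(BJ)/def2-SVP alike: the order holds.

How often such an estimate holds was counted on some computed cases of the class; for further cases it may hold less often.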